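`C1CC(C(C2CCC2)[S@@H+:9][SiH2-:2])C1`

What does it cost to carry H9 from S9 to Si2 in `C1CC(C(C2CCC2)[S@@H+:9][SiH2-:2])C1>>C1CC(C(C2CCC2)[S:9][SiH3:2])C1`? As drawn, from left to right, this step is a shift of a hydrogen from sulfur to silicon in the Lewis adduct of a silylene with a single thiol molecule, the second half of the insertion into the S-H bond, computed in the gas phase. In the drawn reactant, S9 carries a formal positive charge and is bonded to H9, to Si2 and to a carbon. That carbon carries a hydrogen and two cyclobutane rings. Si2 bears a formal negative charge and two further hydrogens. In the drawn product both formal charges are gone, S9 is bonded to Si2 and to the carbon, and Si2 holds three hydrogens. Two bond changes are therefore required: Si2-H9 forms and S9-H9 breaks. How long are these two bonds when H9 stands between the heavy atoms? How far has each of them come there? And what becomes of the charges drawn on Si2 and S9?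

The optimised saddle point has lengths of 1.66 Å for Si2-H9 and 1.62 Å for S9-H9 at the transition state, and it shows a single imaginary frequency of 901i cm-1. For comparison, the two ends of the path have an S9-H9 distance of 1.35 Å at the reactant end of the path and an Si2-H9 distance of 1.49 Å at the product end of the path. By bond order is meant the Wiberg bond order in the IAO basis, by charge the IAO charge, at B3LYP-D3(BJ)/def2-SVP. In these terms the saddle point has Si2-H9 with a bond order of 0.53 at the transition state and S9-H9 with a bond order of 0.44. The link between the two heavy atoms is drawn single on both sides; the calculation has Si2-S9 with a bond order of 0.81. Si2-H9 stands at 57% of its change in bond order, and S9-H9 stands at 56% of its change in bond order. At the transition state, Si2-H9 and S9-H9 are about equally far along, and this is a central transition state.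

Turning to the charges, the reactant has -0.07 e on Si2 at the reactant end of the path and 0.18 e on S9. The saddle point has 0.16 e on Si2 at the transition state and -0.06 e on S9. The travelling atom H9 carries 0.10 e on H9 at the reactant end of the path and 0.06 e on H9 at the transition state.

What remains is the height of the climb and the place where the step ends. Unless the sentence names something else, read every energy as electronic energy at ωB97M-V/def2-TZVP on geometries from B3LYP-D3(BJ)/def2-SVP in the gas phase and every barrier as measured from the minimum at the reactant end of the path. The path runs in one stage. The calculation gives a barrier of 18.5 kcal/mol at ωB97M-V/def2-TZVP//B3LYP-D3(BJ)/def2-SVP in the gas phase, in electronic energy, above the minimum at the reactant end of the path. The step closes with a -44.6 kcal/mol reaction energy at ωB97M-V/def2-TZVP//B3LYP-D3(BJ)/def2-SVP in the gas phase, in electronic energy, between the minima at the two ends of the path.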